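`COC(=O)[C:2]#[N+:6][N-:4]C.FC(F)(F)[C:8]#[CH:9]`

Notes on this step, for later. Start with what sits on the reacting atoms. C2 carries the methyl ester group and is triple-bonded to N6. N6 bears a formal plus charge and a single bond to N4, and N4 bears a formal minus charge and a methyl group. So one reactant is a nitrile imine, a three-atom chain C2, N6, N4 with the ester at one end and the methyl group at the other. In the other reactant, C8 carries the trifluoromethyl group, C9 carries the one hydrogen, and the two are joined by the triple bond of a terminal alkyne.

The whole change as drawn: `COC(=O)[C:2]#[N+:6][N-:4]C.FC(F)(F)[C:8]#[CH:9]>>COC(=O)[c:2]1[n:6][n:4](C)[cH:9][c:8]1C(F)(F)F`.

Now go through the product side atom by atom. The ring runs C2, N6, N4, C9, C8 and back to C2: five atoms, a pyrazole. The two ends of the chain are where the new bonds appear. C2-C8 forms between the carbon with the ester and the carbon with the trifluoromethyl group, so those two groups end up on neighbouring ring carbons. N4-C9 forms between the nitrogen with the methyl group and the carbon with the hydrogen, so these two substituents also stand on neighbouring ring atoms. N6 is the one ring atom with no substituent. Both formal charges are gone from the drawn product. Both triple bonds are gone as well: C2-N6 and C8-C9 are ring bonds there. Two bonds form, no bond breaks as drawn, and every atom of both reactants is in the product, with the hydrogen still on C9. How high is the saddle point of this step?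

Energies are electronic, at B3LYP-D3(BJ)/def2-SVP; the barrier is counted from the complex of the two partners; each number in a solvent rests on single points at the gas-phase geometries and is set against the gas phase; 0.5 kcal/mol or less counts as about the same.

The calculation finds a barrier of 9.1 kcal/mol in the gas phase.

The ring of five atoms at that saddle point holds C2, N6, N4, C9 and C8.

In the conductor-like model acetonitrile lowers the barrier by 1.4 kcal/mol and toluene lowers it by 0.8 kcal/mol.

In SMD acetonitrile lowers the barrier by 1.5 kcal/mol and toluene lowers it by 0.5 kcal/mol: the second counts as about the same as in the gas phase.

The conductor-like model and SMD lie within 0.5 kcal/mol of each other in the barrier, for each solvent.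

By charge is meant the IAO charge.

The labelled atoms are C2, N6 and N4 of the chain and C8 and C9 of the alkyne; at them, C2-N6, C8-C9 and N6-N4 change in bond order, and C2-C8 and N4-C9 form.

The labelled atoms bear 0.11 e less charge, whatever its sign, at the transition state than at the reactant end of the path.

In every 100 steps computed alike whose labelled atoms bear over 0.10 e less charge, signs aside, at the transition state, acetonitrile in the conductor-like model lowers the barrier in 31, raises it in 33 and leaves it about the same in 36: this step belongs to the 31 with the lower barrier; in SMD acetonitrile lowers this step's barrier.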